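`OC[C:6]([CH2:2][O:1][CH:7]=[CH2:8])=[CH2:3]`

What does exchanging the hydroxymethyl group on C6 for a 4-methoxyphenyl group do to the barrier and the transition state of this rearrangement? The hydroxymethyl member is drawn as `OC[C:6]([CH2:2][O:1][CH:7]=[CH2:8])=[CH2:3]>>OC[C:6](=[CH2:2])[CH2:3][CH2:8][CH:7]=[O:1]`, and the 4-methoxyphenyl member as `COc1ccc([C:6]([CH2:2][O:1][CH:7]=[CH2:8])=[CH2:3])cc1>>COc1ccc([C:6](=[CH2:2])[CH2:3][CH2:8][CH:7]=[O:1])cc1`. In both, the varied group sits on C6, and C6 is bonded to C2 and C3. C2 carries O1, O1 carries C7, and C7 is joined to C8 by a double bond. As drawn, C8-C3 forms and O1-C2 breaks. C7-O1 rises to a double bond and C8-C7 drops to a single bond, while C2-C6 rises to a double bond and C6-C3 drops to a single bond. The six atoms O1, C2, C6, C3, C8 and C7 make up the ring of reacting atoms, in a boat shape at the transition state of both members. C6 keeps its bonds to the same neighbours, so the change stands next to C2 and C3, the two allyl atoms that respectively lose and gain a partner.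

The forecaster reasoned that C6 would sit at the centre of an allyl-like array at the transition state. It reasoned that a 4-methoxyphenyl group would stabilize such a centre by delocalizing electron density. The forecaster thought that the methoxy group would add density to the ring and help the allyl fragment as the carbon-oxygen bond loosened. It thought that this stabilization would be present only in part in the reactant. The hydroxymethyl group was thought to offer no comparable delocalization. The forecaster expected the 4-methoxyphenyl member to have the lower barrier and guessed a size for the gap.

What follows is electronic energy at ωB97M-V/def2-TZVP on geometries from B3LYP-D3(BJ)/def2-SVP in the gas phase, with each barrier counted from the reactant at its lowest located minimum, wherever nothing else is named. On the order of the two barriers, the blind forecast that the 4-methoxyphenyl member would have the lower barrier holds: the barrier in electronic energy above the reactant at its lowest located minimum at ωB97M-V/def2-TZVP//B3LYP-D3(BJ)/def2-SVP in the gas phase for the 4-methoxyphenyl member, 34.8 kcal/mol, is lower than that for the hydroxymethyl member, 36.8 kcal/mol. The blind forecast of 1.5 kcal/mol for the gap by which the 4-methoxyphenyl member would lie below the other, both barriers taken in electronic energy above the reactant at its lowest located minimum at ωB97M-V/def2-TZVP//B3LYP-D3(BJ)/def2-SVP in the gas phase, came out 0.5 kcal/mol too small, which counts as a hit. For the change of group itself, the barrier in electronic energy above the reactant at its lowest located minimum at ωB97M-V/def2-TZVP//B3LYP-D3(BJ)/def2-SVP in the gas phase of the 4-methoxyphenyl member lies 2.0 kcal/mol below that of the hydroxymethyl member.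

Now the transition states. C3 stands next to the varied group and takes the new bond to C8, and the next bond to ask about is C8-C3. C8-C3 at the transition state of the 4-methoxyphenyl member, 2.38 Å, is shorter than that bond at the transition state of the hydroxymethyl member, 2.45 Å. For the breaking bond, O1-C2 at the transition state of the 4-methoxyphenyl member, 1.95 Å, is shorter than that bond at the transition state of the hydroxymethyl member, 1.99 Å. By bond order is meant the Wiberg bond order in the IAO basis, at B3LYP-D3(BJ)/def2-SVP. How far has each bond come? O1-C2 is further along than C8-C3 at the transition state of the hydroxymethyl member, and at the transition state of the 4-methoxyphenyl member, O1-C2 is further along than C8-C3. Taking the two bonds as a pair, the mean share of their change in bond order that the two forming and breaking bonds have made at the transition state of the hydroxymethyl member, 44%, and that at the transition state of the 4-methoxyphenyl member, 44%, are about the same. How evenly do they change? The synchronicity at the transition state of the 4-methoxyphenyl member, 0.71, is larger than that at the transition state of the hydroxymethyl member, 0.65. As for the position on the path, the transition state is central in both members.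

Beside the barriers named so far stands a second pair: the barrier in electronic energy above the reactant at its lowest located minimum at B3LYP-D3(BJ)/def2-SVP in the gas phase for the hydroxymethyl member, 30.5 kcal/mol, and that for the 4-methoxyphenyl member, 29.5 kcal/mol, are about the same. Where does the step end? The reaction energy in electronic energy between the reactant and the product, each at its lowest located minimum at ωB97M-V/def2-TZVP//B3LYP-D3(BJ)/def2-SVP in the gas phase for the hydroxymethyl member, -19.1 kcal/mol, is lower than that for the 4-methoxyphenyl member, -17.5 kcal/mol.

Does the C8-C3 distance at the transition state go along with the barrier here?

In this pair the lower barrier in electronic energy above the reactant at its lowest located minimum at ωB97M-V/def2-TZVP//B3LYP-D3(BJ)/def2-SVP in the gas phase goes with the shorter C8-C3 distance at the transition state.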